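Start with the groups on the reacting atoms, and read them off this step as drawn: `C[O:3][CH2:5][O:1][CH3:4]>>[O:1]=[CH2:5].C[O:3][CH3:4]`. By its class are meant the steps of two public data sets, computed anew, that share its pattern of bonds formed, broken and changed in order between the same elements.

What is the reactant? It is dimethoxymethane: one methylene carbon, C5, that carries two oxygens, O1 and O3. Each of those oxygens bears one methyl group as well. The methyl group on O1 has a label, C4, and it takes part in the step. The methyl group on O3 has no label, and O3 keeps it from start to finish. You are looking at a chain of five heavy atoms, and four of them react: C4, O1, C5 and O3, in that sequence along the chain. What else sits on these four? Three hydrogens on C4 and two on C5, and the hydrogens stay on their carbons. The reactant has no ring, and no atom carries a formal charge as drawn.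

Which bonds are lost? C4-O1 breaks and C5-O3 breaks, so C5 and C4 each part from one oxygen. At the saddle point the reacting atoms form a ring of four atoms.

What is new in the products? One molecule has become two. C5-O1 rises to a double bond in formaldehyde, where O1 now bears C5 alone and C5 bears its two hydrogens. C4-O3 forms in dimethyl ether, where O3 now bears two methyl groups.

On geometries from B3LYP-D3(BJ)/def2-SVP throughout: electronic energies in the gas phase, with barriers from the minimum at the reactant end of the path. From M06-2X/def2-TZVP to ωB97M-V/def2-TZVP this step's barrier goes from 82.7 kcal/mol to 77.7 kcal/mol: by -5.0 kcal/mol. Its class, 112 steps computed alike, has a median of -3.6 kcal/mol for that change, with eight of ten from -5.0 kcal/mol to -2.8 kcal/mol: this step lies at the lower edge of that span. Add the class's median to a barrier at M06-2X/def2-TZVP: in eight of ten or more of these steps the sum lay within 1.4 kcal/mol of the barrier at ωB97M-V/def2-TZVP; on a next step of the class allow for as much. For this step too the sum came within the allowance: 79.1 kcal/mol, 1.4 kcal/mol from its barrier at ωB97M-V/def2-TZVP; without the median added the miss is 5.0 kcal/mol; this step is one of the 112 steps counted.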